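The reactant is `COC(=O)c1ccc(-[n:3]2[n:6][n:1][c:2](C(F)(F)F)[n:4]2)cc1`. Its core is a five-membered ring of four nitrogen atoms and one carbon atom. N3 carries a benzene ring, and that benzene ring holds a methyl ester group at the para position. C2 carries the trifluoromethyl group. N4 stands between N3 and C2 on one side of the ring, while N6 and N1 stand between them on the other side, and these three nitrogen atoms carry no group.

The whole step as drawn is `COC(=O)c1ccc(-[n:3]2[n:6][n:1][c:2](C(F)(F)F)[n:4]2)cc1>>COC(=O)c1ccc([N-:3][N+:4]#[C:2]C(F)(F)F)cc1.[N:6]#[N:1]`. As drawn, from left to right, this step is a loss of dinitrogen from a 2,5-disubstituted tetrazole to a nitrile imine.

Reading the two sides against each other, C2-N1 and N3-N6 break, and N6 and N1 leave as a molecule of their own, joined by a triple bond. N3, N4 and C2 stay behind as a chain on the benzene ring: N3 carries a negative formal charge, N4 a positive one, and N4 and C2 are joined by a triple bond. The trifluoromethyl group stays on C2. N6 is tied to the ring through N3, and N1 through C2, so the departing pair has two bonds to lose.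

For what follows on these bonds, the charges are IAO charges and the bond orders are of Wiberg's kind, in the IAO basis. Do C2-N1 and N3-N6 change at the same moment, or one after the other? Along the path C2-N1 lags behind N3-N6. N3-N6 is half changed at 26% of the stretch of the path in which the bonds change, and C2-N1 is half changed at 63% of that stretch. The path runs in two stages through a single transition state, with no minimum between them.

Energies enter with the path itself. What follows is electronic energy at B3LYP-D3(BJ)/def2-SVP in the gas phase wherever nothing else is named, with each barrier counted from the minimum at the reactant end of the path. The atoms to look at are N3 and N6, then C2 and N1. 50% into the stretch of the path in which the bonds change, the electronic energy at B3LYP-D3(BJ)/def2-SVP in the gas phase stands at 32.4 kcal/mol above the minimum at the reactant end of the path; C2-N1 is 1.42 Å long (bond order 1.06), N3-N6 is 2.23 Å long (0.39).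

Where does the transition state lie? The transition state comes at 68% of the stretch of the path in which the bonds change. How high does the path stand there? The calculation gives a 39.3 kcal/mol barrier in electronic energy above the minimum at the reactant end of the path at B3LYP-D3(BJ)/def2-SVP in the gas phase. Beside it stands a 47.8 kcal/mol barrier in electronic energy above the minimum at the reactant end of the path at ωB97M-V/def2-TZVP//B3LYP-D3(BJ)/def2-SVP in the gas phase. How far has the change in bond order come at that point? The two breaking bonds have made 71% of their change in bond order at the transition state, on average: by that measure (under 40% early, over 60% late) it is late; where it lies on the way, in per cent of the stretch, is another measure.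

On the other side of the transition state, the atoms to look at are once more C2 and N1, then N3 and N6. 98% into the stretch of the path in which the bonds change, the electronic energy at B3LYP-D3(BJ)/def2-SVP in the gas phase stands at 28.5 kcal/mol above the minimum at the reactant end of the path; C2-N1 is 2.34 Å long (bond order 0.09), N3-N6 is 2.56 Å long (0.06).

The point at 98% of that stretch is not the path's end: its energy stands 10.0 kcal/mol above the minimum at the product end of the path. For the whole step, the calculation finds a reaction energy in electronic energy between the minima at the two ends of the path at B3LYP-D3(BJ)/def2-SVP in the gas phase that comes to 18.5 kcal/mol.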